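`C[N+:3](=[CH2:4])[N-:6]C(=O)C(F)(F)F.c1ccc([C:1]#[CH:9])nc1>>C[N:3]1[CH2:4][CH:9]=[C:1](c2ccccn2)[N:6]1C(=O)C(F)(F)F`

`C[N+:3](=[CH2:4])[N-:6]C(=O)C(F)(F)F.Fc1ccc([C:1]#[CH:9])cc1>>C[N:3]1[CH2:4][CH:9]=[C:1](c2ccc(F)cc2)[N:6]1C(=O)C(F)(F)F`

Each of the two reactions drawn here, read from left to right, is a 1,3-dipolar cycloaddition of an azomethine imine to an alkyne.

The 2-pyridyl member and the 4-fluorophenyl member share one azomethine imine. In it, N3 carries a methyl group and is double-bonded to the methylene carbon C4, and its other neighbour, N6, carries the trifluoroacetyl group. N3 bears a formal positive charge and N6 a formal negative charge, and the chain C4, N3, N6 adds across the alkyne. In both members the alkyne is terminal: C9 carries the hydrogen and C1 carries a ring.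

Two bonds form in both members, C4-C9 and N6-C1. As drawn, no bond breaks outright: C4-N3 drops to a single bond, and C9-C1, triple in the alkyne, stands as a double bond in the product.

The one group that is changed is the ring on C1, and C1 is itself an atom that gains a bond. In the 2-pyridyl member this ring is six-membered and holds one nitrogen, and C1 is bonded to the ring carbon next to that nitrogen. In the 4-fluorophenyl member it is a benzene ring with fluorine on the carbon opposite the one bonded to C1.

Each product is a neutral five-membered ring with two adjacent nitrogens and one carbon-carbon double bond. In both products the methyl group sits on N3, the trifluoroacetyl group on N6 and the changed ring on C1, while C4 is a ring methylene and C9 keeps its hydrogen.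

The level B3LYP-D3(BJ)/def2-SVP and the gas phase apply to every barrier here; a gap is called only where it is larger than 1.0 kcal/mol; for either member a barrier is the height above the separated molecules; the geometries come from B3LYP-D3(BJ)/def2-SVP for both kinds of energy, the harmonic frequencies from the same level; the free energies are for 298.15 K, each molecule taken as an ideal gas at 1 atm; the free energy, unlike the electronic energy, counts that two separate molecules give up free motion to reach one saddle point.

The 2-pyridyl member comes to a barrier of 3.0 kcal/mol in electronic energy, the 4-fluorophenyl member to one of 4.5 kcal/mol: the two lie 1.5 kcal/mol apart, and the 2-pyridyl member has the lower barrier.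

In free energy one finds a barrier of 17.3 kcal/mol for the 2-pyridyl member and of 18.3 kcal/mol for the 4-fluorophenyl member, a gap of 1.0 kcal/mol: too close to call.

With the change of the kind of energy the 2-pyridyl member's barrier moves by +14.3 kcal/mol and the 4-fluorophenyl member's by +13.8 kcal/mol; the 4-fluorophenyl member's barrier less the 2-pyridyl member's makes a gap of +1.5 kcal/mol before the change and of +1.0 kcal/mol after, a move of 0.5 kcal/mol.

Across 99 counted pairs of 121 reactions in this class, a gap moves by 0.6 kcal/mol in the median where a barrier moves by 13.4 kcal/mol (sizes alone), and by 1.1 kcal/mol or less in eight pairs of ten; the order that is called in electronic energy, in 71 pairs, stands in free energy in 62, is turned round in none and is too close to call in 9; the count takes in this pair too.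

If a further pair of this class is in question, take the gap in electronic energy as the estimate of the gap in free energy, usually to within 1.1 kcal/mol; the barriers themselves move at least twice as far: 13.4 kcal/mol in the median against 0.6 kcal/mol; none of these numbers says how accurate the harmonic treatment is.

For this pair the gap's move is 0.5 kcal/mol: within the 1.1 kcal/mol that covers eight cases of ten; the pair's order, called in electronic energy, comes too close to call in free energy.

How often such an estimate holds was counted on some computed cases of the class; for further cases it may hold less often.

The electronic barriers are better taken from ωB97M-V/def2-TZVP, which on the same geometries gives 11.0 kcal/mol for the 2-pyridyl member and 12.1 kcal/mol for the 4-fluorophenyl member.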